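I have an alcohol that splits into a ring hydrocarbon and formaldehyde: how far does its barrier depend on the kind of calculation, and what should I allow for on a next step of this class?

Let us begin with the groups as drawn in the reaction `C1C[CH:4]1[CH2:3][OH:5]>>C1C[CH2:4]1.[O:5]=[CH2:3]`: a hydroxyl group sits on the methylene carbon C3, and C3 sits on C4, a carbon of a cyclopropane ring. A class means here the same pattern of bonds that form, break or change their order, between the same elements; its members are steps of two public data sets, computed anew.

The reactant `[OH:5][CH2:3][CH:4]1CC1` is cyclopropylmethanol, a primary alcohol. O5 is bonded to C3 and carries H5, the hydroxyl hydrogen. C3 carries two hydrogens besides O5 and C4. C4 carries one hydrogen and is bonded to the two other ring carbons, both methylene carbons without a label. The ring of the reactant has three carbon atoms. All three species are neutral as drawn, and one molecule gives two.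

Now the bonds. C4-H5 forms, a new bond between the ring carbon and the hydroxyl hydrogen. O5-H5 breaks. C3-C4 breaks, and this cuts the side chain from the ring. O5-C3 rises to a double bond. At the saddle point the reacting atoms C3, C4, O5 and H5 form a ring of four atoms.

The products are cyclopropane `C1C[CH2:4]1`, in which C4 now bears the former H5 as its second hydrogen, and formaldehyde `[CH2:3]=[O:5]`, with its new carbon-oxygen double bond between C3 and O5.

The geometries come from B3LYP-D3(BJ)/def2-SVP; the barriers, electronic energies in the gas phase, count from the minimum at the reactant end of the path. At B3LYP/def2-SVP this step's barrier is 86.2 kcal/mol, at B3LYP-D3(BJ)/def2-SVP 86.0 kcal/mol: a move by -0.2 kcal/mol. The class's own record, 194 steps computed alike: a median move of 0.0 kcal/mol, eight of ten from -0.4 kcal/mol to +0.4 kcal/mol: this step lies inside that span. A small median move, 0.0 kcal/mol: what counts on a next step of this class computed alike is the allowance, 0.4 kcal/mol around the barrier at B3LYP/def2-SVP with the median added: it held in eight of ten or more of these steps. This step's own sum, 86.2 kcal/mol, misses its barrier at B3LYP-D3(BJ)/def2-SVP by 0.2 kcal/mol: within the allowance; taken as it is, the barrier at B3LYP/def2-SVP misses that at B3LYP-D3(BJ)/def2-SVP by 0.2 kcal/mol; this step is one of the 194 steps counted.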